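`[CH:3]#[N+:8][S-:4].CS[CH:1]=[CH2:5]`

C3-C1 and S4-C5 are the bonds to make in `[CH:3]#[N+:8][S-:4].CS[CH:1]=[CH2:5]>>CS[C@H:1]1[CH:3]=[N:8][S:4][CH2:5]1`. As drawn, from left to right, this step is a 1,3-dipolar cycloaddition of a nitrile sulfide to an alkene.

What are the two partners? One is the nitrile sulfide `[CH:3]#[N+:8][S-:4]`: C3 carries one hydrogen and a triple bond to N8, and N8, with a formal positive charge, is joined to S4, with a formal negative charge. The other is methyl vinyl sulfide `[CH2:5]=[CH:1]SC`: C1 carries one hydrogen and the methylthio group, and C5 is a methylene end, doubly bonded to C1.

What stands on the product side? The single molecule `CS[C@H]1C=NSC1`, a five-membered ring of three carbons, one nitrogen and one sulfur, with no formal charges.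

Which bonds are lost? None breaks outright. Both new bonds are single. C3-N8, triple in the nitrile sulfide, is double in the ring, and C1-C5 drops to a single bond. C1 is a stereocentre in the product, drawn in one configuration.

A reaction energy is the difference between the separate, relaxed molecules of the two sides; the energies are electronic, in the gas phase; the geometries come from B3LYP-D3(BJ)/def2-SVP and stay the same at both levels. At B3LYP-D3(BJ)/def2-SVP this step's reaction energy is -46.0 kcal/mol; at B3LYP-D3(BJ)/def2-TZVP it is -43.3 kcal/mol; the shift is +2.7 kcal/mol. For this class (792 counted steps), the shift has its median at +3.6 kcal/mol; +2.7 kcal/mol to +4.7 kcal/mol holds eight of ten; this step is among those counted and lies at the lower end of that span. For a further step in this class, the estimate of the reaction energy at B3LYP-D3(BJ)/def2-TZVP is the value at B3LYP-D3(BJ)/def2-SVP plus 3.6 kcal/mol, give or take 1.1 kcal/mol, as far as that span reaches from the median; that margin is on the change of level alone. This step by the rule: -46.0 kcal/mol plus 3.6 kcal/mol comes to -42.4 kcal/mol; at B3LYP-D3(BJ)/def2-TZVP the calculation gives -43.3 kcal/mol; 0.9 kcal/mol apart, inside the margin.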